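Student: What would someone predict for this ring closure from the drawn structures alone, and how high does the barrier come out?

Tutor: The forecaster thought at once of a cycloaddition in which a three-atom unit adds across a triple bond. It reasoned that both new bonds would be made within one transition state. Let me put the molecules in front of you before going on with that reasoning. The whole change is `CC(=O)[C:4]#[N+:9][O-:8].OC[C:1]#[CH:3]>>CC(=O)[c:4]1[n:9][o:8][c:1](CO)[cH:3]1`. In one molecule a carbon, a nitrogen and an oxygen stand in a row, and an acetyl group hangs on the carbon end. In the other molecule a triple bond joins a carbon that bears only hydrogen to a carbon that bears a hydroxymethyl group. As for the names used below, partner A is `CC(=O)[C:4]#[N+:9][O-:8]`, which bears C4, O8 and N9, and partner B is `[CH:3]#[C:1]CO`, which bears C1 and C3. Two bonds form: C4-C3 is a new bond between the two carbon ends, and O8-C1 is a new bond from the oxygen to the substituted alkyne carbon. The product as drawn holds a ring of five atoms, with the acetyl group and the hydroxymethyl group still attached to it.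

Now back to the reasoning. The forecaster argued that the acetyl group would pull electron density toward C4 and make that carbon the more strongly interacting end. On that ground it expected the carbon-carbon contact to be the tighter of the two at the transition state. The carbon-oxygen contact was expected to be noticeably longer. The forecaster reasoned that a great deal of energy would be released when the ring is built from a triple bond and the three-atom unit. It concluded that the transition state should come early, with both new bonds still long. On the barrier, the forecaster thought that bending two linear molecules should cost energy. It assumed that the acetyl group would give some of that cost back by bringing the frontier orbitals closer.

So much for what can be reasoned from the drawing; next comes the geometry of the saddle point, where the reacting atoms form a ring of five atoms. Take the carbon-carbon contact to begin with. The optimised structure has a C4-C3 distance of 2.08 Å at the transition state, against a C4-C3 distance of 1.43 Å at the product end of the path. On this distance, the blind forecast of 2.20 Å for C4-C3 at the transition state was 0.12 Å too long, which counts as a hit. The other contact runs from the oxygen to the carbon with the hydroxymethyl group. Here the calculation finds an O8-C1 distance of 2.94 Å, and the finished ring shows an O8-C1 distance of 1.36 Å at the product end of the path. The blind forecast of 2.60 Å for O8-C1 at the transition state was 0.34 Å too short.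

Distances are one way to describe the saddle point, and the bond orders are another. A word on terms is needed here: by bond order is meant the Wiberg bond order in the IAO basis, by charge the IAO charge, at B3LYP-D3(BJ)/def2-SVP. For the new bonds, the bond order of C4-C3 at the transition state, 0.29, is larger than that of O8-C1, 0.11. Measured against the whole change of each bond, C4-C3 stands at 24% of its change in bond order at the transition state, and O8-C1 stands at 9% of its change in bond order. For the pair, the two forming bonds have made 17% of their change in bond order on average. Regarding the position of the saddle point along the path: the blind forecast that the transition state would be early holds: this is an early transition state.

What remains is your question about the energy. The convention comes beforehand: energies are given in enthalpy at ωB97X-D/def2-TZVP//B3LYP-D3(BJ)/def2-SVP in the gas phase, unless something else is named, and a barrier is counted from the separated molecules. It helps to see what the two molecules must pay to reach the saddle-point shapes, and on that point the electronic distortion energy of partner A at B3LYP-D3(BJ)/def2-SVP in the gas phase, 14.2 kcal/mol, is larger than that of partner B, 3.0 kcal/mol. The balance of cost and return is this: the 14.2 kcal/mol of electronic energy to distort partner A, the 3.0 kcal/mol of electronic energy to distort partner B and the electronic interaction energy of -16.6 kcal/mol between them add up to the barrier of 0.6 kcal/mol in electronic energy above the separated molecules at B3LYP-D3(BJ)/def2-SVP in the gas phase. Across the whole step the calculation gives a reaction energy in enthalpy between the separate, relaxed molecules of the two sides at ωB97X-D/def2-TZVP//B3LYP-D3(BJ)/def2-SVP in the gas phase that comes to -83.1 kcal/mol. The climb itself is a barrier in enthalpy above the separated molecules at ωB97X-D/def2-TZVP//B3LYP-D3(BJ)/def2-SVP in the gas phase that comes to 9.2 kcal/mol. As to that height, the blind forecast of 11.0 kcal/mol for the barrier in enthalpy above the separated molecules at ωB97X-D/def2-TZVP//B3LYP-D3(BJ)/def2-SVP in the gas phase was 1.8 kcal/mol too high, which counts as a hit.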